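`C[C:7]1=[N+:2]([O-:3])CCC1.C/[CH:9]=[CH:4]/CO>>C[C@:7]12CCC[N:2]1[O:3][C@@H:9](C)[C@@H:4]2CO`

`C[C:7]1=[N+:2]([O-:3])CCC1.CO/[CH:4]=[CH:9]/C>>CO[C@@H:4]1[C@@:7]2(C)CCC[N:2]2[O:3][C@H:9]1C`

The pair shown is made of two reactions of a single class: each time, from left to right as drawn, a 1,3-dipolar cycloaddition of a nitrone to an alkene.

One group is swapped: the hydroxymethyl member carries a hydroxymethyl group on C4 of the alkene, and the methoxy member carries a methoxy group on that same atom. The left-hand side of each reaction holds two molecules. One is the same nitrone in both: a five-membered ring containing N2 and C7, with a methyl group on C7, a double bond C7-N2, and O3 attached to N2. N2 carries a plus charge and O3 a minus charge. The other molecule is the open-chain alkene, with a double bond C4-C9 and a methyl group on C9. The right-hand side holds one molecule with two five-membered rings fused at C7 and N2. The new ring runs C7, N2, O3, C9, C4. Two bonds form, C7-C4 and O3-C9. No bond breaks: C7-N2 drops to a single bond, C4-C9 drops to a single bond, and the charges on N2 and O3 are gone. The swapped group sits directly on C4, an atom whose bonds change, on both sides of the arrow. In the hydroxymethyl member it is joined to C4 through carbon, in the methoxy member through oxygen.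

The structures of reactants and products were optimised once, in the gas phase, and both media use them; one definition serves both members: right-hand side less left-hand side, taken between the separate, relaxed molecules of the two sides; what is compared throughout is the electronic reaction energy at B3LYP-D3(BJ)/def2-SVP; two reaction energies within 1.0 kcal/mol of each other are too close to call; otherwise the more negative one is named as the lower.

In the gas phase the hydroxymethyl member shows a reaction energy of -28.0 kcal/mol, the methoxy member one of -21.2 kcal/mol: the hydroxymethyl member is lower in reaction energy by 6.8 kcal/mol.

Taken in a conductor-like polarizable continuum model of toluene, the reaction energy is -25.1 kcal/mol in the hydroxymethyl member's case and -19.0 kcal/mol in the methoxy member's; the two differ by 6.1 kcal/mol, with the hydroxymethyl member the lower.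

Subtracting the hydroxymethyl member's reaction energy from the methoxy member's gives the energy of a formal exchange: the methoxy member's reaction forwards, the hydroxymethyl member's backwards.

From the gas phase to the conductor-like model of toluene, +2.9 kcal/mol is the shift of the hydroxymethyl member's reaction energy and +2.2 kcal/mol that of the methoxy member's: the difference goes from +6.8 kcal/mol to +6.1 kcal/mol, a change of 0.7 kcal/mol.

Within the class (542 counted pairs from 654 reactions), this change of medium shifts a reaction energy by 2.2 kcal/mol and the difference within a pair by 0.4 kcal/mol, median sizes; in eight pairs out of ten the difference changes by at most 0.8 kcal/mol; of 389 pairs with a lower member in the gas phase, that member is still the lower in the conductor-like model of toluene in 359, the other one in none, and the call is too close in 30; this pair was itself counted for the class.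

In the case of one more pair from this class, take the difference in the conductor-like model of toluene to be its value in the gas phase: within 0.8 kcal/mol of that value eight times out of ten; the lower member stays the lower in 359 of 389 pairs that can be ranked; one reaction energy alone shifts by 2.2 kcal/mol in the median, at least double the 0.4 kcal/mol of a difference; whether the continuum model is right in itself, these counts do not say.

The rule, applied to this pair, misses by 0.7 kcal/mol, within the 0.8 kcal/mol allowed; in the gas phase as in the conductor-like model of toluene, the lower reaction energy belongs to the hydroxymethyl member.

How often such an estimate holds was counted on some computed cases of the class; for further cases it may hold less often.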